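`C[C:4](=O)[O:7]/[CH:5]=[N:6]/Cc1ccccc1>>C[C:4](=O)[N:6](Cc1ccccc1)[CH:5]=[O:7]`

`CC(C)/[N:6]=[CH:5]/[O:7][C:4](C)=O>>CC(C)[N:6]([C:4](C)=O)[CH:5]=[O:7]`

The pair shown is made of two reactions of a single class: from left to right as drawn, a Mumm rearrangement each time.

The one change between the two reactions is the group on N6: a benzyl group in the benzyl member, an isopropyl group in the isopropyl member. On the left-hand side of each reaction stands a single molecule, in which C5 carries one hydrogen, a double bond to N6 and a single bond to O7, and O7 is bonded to C4, the carbonyl carbon of an acetyl group. On the right-hand side stands again a single molecule, now with three carbon substituents on N6: the acetyl group through C4, a formyl group through C5, and the group that varies. The right-hand side has the bond N6-C4, which the left-hand side lacks; O7-C4 is gone. C5-O7 rises to a double bond, and C5-N6 drops to a single bond. The varied group sits on N6 on both sides, an atom whose bonds change. In the benzyl member a methylene carbon joins N6, with the phenyl ring one atom further off; in the isopropyl member a methine carbon joins N6 and bears two methyl groups, which lie one atom further off.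

Either member's reaction energy is a difference between the reactant and the product, each at its lowest located minimum: right-hand side less left-hand side; two reaction energies within 1.0 kcal/mol of each other are too close to call; otherwise the more negative one is named as the lower; only the level changes; the reaction energies stay electronic and in the gas phase; the structures of reactants and products were optimised once, at B3LYP-D3(BJ)/def2-SVP, and both levels use them. The reaction energies at M06-2X/def2-TZVP are -16.1 kcal/mol (the benzyl member) and -13.2 kcal/mol (the isopropyl member); the two differ by 2.9 kcal/mol, with the benzyl member the lower. At ωB97M-V/def2-TZVP the benzyl member shows a reaction energy of -16.7 kcal/mol, the isopropyl member one of -13.5 kcal/mol; the difference comes to 3.2 kcal/mol, and the lower value belongs to the benzyl member. Run the isopropyl member's reaction forwards and the benzyl member's backwards, on paper: the energy of that exchange is the isopropyl member's reaction energy less the benzyl member's. Between M06-2X/def2-TZVP and ωB97M-V/def2-TZVP the shifts in reaction energy are -0.6 kcal/mol for the benzyl member, -0.3 kcal/mol for the isopropyl member; that takes the difference from +2.9 kcal/mol to +3.2 kcal/mol: a change of 0.3 kcal/mol. For 136 pairs from 109 reactions of the class, a reaction energy shifts by 0.3 kcal/mol in the median, a difference by 0.2 kcal/mol (sizes only); eight in ten differences change by 1.0 kcal/mol at most; for the 103 pairs that can be ranked at M06-2X/def2-TZVP, the ranking at ωB97M-V/def2-TZVP is the same in 102, reversed in none and too close to call in 1; that count includes this pair. For one more pair from the class, the difference at ωB97M-V/def2-TZVP can be put equal to the one at M06-2X/def2-TZVP, a rule that is off by 1.0 kcal/mol or less eight times out of ten; the lower member stays the lower in 102 of 103 pairs that can be ranked; the 0.2 kcal/mol of a difference compares with 0.3 kcal/mol for a reaction energy on its own: larger, though not double; the counts compare one setting with the other and give no verdict on either level. The rule, applied to this pair, misses by 0.3 kcal/mol, within the 1.0 kcal/mol allowed; and the benzyl member keeps the lower reaction energy from M06-2X/def2-TZVP to ωB97M-V/def2-TZVP.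

How often such an estimate holds was counted on some computed cases of the class; for further cases it may hold less often.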